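The question is which bonds are gone and which are new in `CCO[C:5]1=[CH:2][CH:1]=[CH:3][C:4](C)(C)[S:7]1>>CCO[C:5](/[CH:2]=[CH:1]\[CH:3]=[C:4](C)C)=[S:7]`.

The step drawn here, read from left to right, is a six-electron ring opening of a 2H-thiopyran, in which the bond from sulfur to the saturated ring carbon breaks, to an open-chain thiocarbonyl compound with a cis middle double bond.

C4, a ring neighbour of S7, carries two methyl groups and no hydrogen, and its remaining ring neighbour is C3. C5, the other ring neighbour of S7, carries an ethoxy group, attached through its oxygen. C2, C1 and C3 each carry one hydrogen. The reactant is a six-membered ring holding one sulfur atom. The product is an open chain that runs from S7 through C5, C2, C1 and C3 to C4. In it, S7 stands at the end of the chain, bonded to C5 alone, and C5 is the thiocarbonyl carbon, bonded to S7, the ethoxy oxygen and C2. At the far end, C4 is bonded to C3 and its methyl groups. S7-C4 breaks. No pair of atoms that stands apart in the reactant is bonded in the product. S7-C5 rises to a double bond, C4-C3 rises to a double bond, and C1-C2 rises to a double bond. C3-C1 drops to a single bond, and C2-C5 drops to a single bond.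

Reaction energies are differences between the reactant and the product, each at its lowest located minimum; both levels are run on one set of geometries, from B3LYP-D3(BJ)/def2-SVP; electronic energies in the gas phase are used throughout.

From M06-2X/def2-TZVP to ωB97M-V/def2-TZVP this step's reaction energy goes from 4.2 kcal/mol to 5.5 kcal/mol: a shift of +1.3 kcal/mol.

In this class, with 290 steps counted, the shift has a median of +1.4 kcal/mol, eight of ten from +0.8 kcal/mol to +1.7 kcal/mol; among those counted, this step lies inside that span.

Given a further step of the class, add 1.4 kcal/mol to its reaction energy at M06-2X/def2-TZVP to estimate the one at ωB97M-V/def2-TZVP, with a margin of 0.6 kcal/mol, as far as that span reaches from the median; the margin is on the shift between the two levels alone, not on how accurate either level is.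

For this step the rule yields 4.2 kcal/mol plus 1.4 kcal/mol, that is 5.6 kcal/mol, where ωB97M-V/def2-TZVP gives 5.5 kcal/mol, a gap of 0.1 kcal/mol, inside the margin.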